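`CC(C)/[CH:2]=[S+:4]/[O-:3].Clc1cccc([CH:7]=[CH2:5])c1>>CC(C)[C@H:2]1[S:4][O:3][C@@H:7](c2cccc(Cl)c2)[CH2:5]1`

`CC(C)/[CH:2]=[S+:4]/[O-:3].C1CC([CH:7]=[CH2:5])C1>>CC(C)[C@@H:2]1[S:4][O:3][C@H:7](C2CCC2)[CH2:5]1`

One class holds both reactions shown: taken from left to right as drawn, either one is a 1,3-dipolar cycloaddition of a sulfine (a thiocarbonyl oxide) to an alkene.

The single change between the two: the 3-chlorophenyl member has a 3-chlorophenyl group on C7, and the cyclobutyl member has a cyclobutyl group there. The left-hand side of each member holds two molecules. One is the sulfine, the same in both: C2 carries an isopropyl group and a hydrogen and is double-bonded to S4, S4 bears the formal positive charge, and O3, singly bonded to S4, bears the formal negative one. The other is a monosubstituted alkene, with a C5-C7 double bond, C5 as the methylene end and C7 carrying the group. The right-hand side is one neutral molecule, a five-membered ring running C2, S4, O3, C7, C5 and back to C2.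

Two bonds are new, C2-C5 and O3-C7. C2-S4 drops to a single bond, and C5-C7 drops to a single bond. No bond breaks as drawn, and the formal charges on S4 and O3 are gone.

The changed group sits directly on C7, an atom whose bonds change. On the left, C7 is an alkene carbon; on the right, it is the ring carbon bonded to O3 and C5. In the 3-chlorophenyl member the chlorine is further off, on the benzene ring, two ring bonds from the carbon attached to C7.

Reaction energies are ranked with their signs, the more negative being the lower, and not ranked at 1.0 kcal/mol or less apart; what is compared throughout is the electronic reaction energy at B3LYP-D3(BJ)/def2-SVP; right-hand side less left-hand side, taken between the separate, relaxed molecules of the two sides: that is either member's reaction energy; reactants and products keep their gas-phase structures, and the solvent model is applied to these in a single-point calculation.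

The 3-chlorophenyl member has a reaction energy of -43.6 kcal/mol in the gas phase, the cyclobutyl member one of -47.9 kcal/mol: the cyclobutyl member is lower in reaction energy by 4.3 kcal/mol.

In a conductor-like polarizable continuum model of toluene the reaction energy of the 3-chlorophenyl member is -41.5 kcal/mol and that of the cyclobutyl member -46.1 kcal/mol; the difference comes to 4.6 kcal/mol, and the lower value belongs to the cyclobutyl member.

The difference, the cyclobutyl member's reaction energy less the 3-chlorophenyl member's, is what a formal exchange would cost or give: the cyclobutyl member's reaction forwards together with the 3-chlorophenyl member's backwards.

The step from the gas phase to the conductor-like model of toluene changes the reaction energy of the 3-chlorophenyl member by +2.1 kcal/mol and that of the cyclobutyl member by +1.8 kcal/mol: the difference goes from -4.3 kcal/mol to -4.6 kcal/mol, a change of 0.3 kcal/mol.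

From 376 reactions of this class 480 pairs were formed and counted: 0.3 kcal/mol is the median size of a difference's change, 1.8 kcal/mol that of a reaction energy's shift; in eight pairs out of ten the change is 0.5 kcal/mol or less; for the 374 pairs that can be ranked in the gas phase, the ranking in the conductor-like model of toluene is the same in 364, reversed in none and too close to call in 10; this pair is part of that count.

If a further pair from the class is to be judged, estimate the difference in the conductor-like model of toluene by the one in the gas phase; eight times out of ten the two lie within 0.5 kcal/mol; the ranking is kept in 364 of 374 ranked pairs; the 0.3 kcal/mol of a difference compares with 1.8 kcal/mol for a reaction energy on its own: at least double; what is measured is the change of medium, not the error of the continuum model.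

Held against that rule, this pair's difference changes by 0.3 kcal/mol, within the rule's 0.5 kcal/mol; the cyclobutyl member stays the lower member, in the gas phase and in the conductor-like model of toluene.

How often such an estimate holds was counted on some computed cases of the class; for further cases it may hold less often.

The def2-SVP basis is too small for the bonds of oxidised sulfur. With the geometries unchanged, a better level, ωB97M-V/def2-TZVP, gives gas-phase reaction energies of -35.9 kcal/mol for the 3-chlorophenyl member and -39.0 kcal/mol for the cyclobutyl member.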